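Which bonds between the labelled atoms have to be made, which have to change, and what does the barrier come to in `C[C:7](C)=[C:6](N)O[CH:2]=[O:8]>>C[C:7]1(C)[O:8][CH:2]2O[C:6]21N`?

The bonds that change in this step: a carbon-carbon bond forms, a carbon-oxygen bond forms, a carbon-carbon double bond becomes a single bond and a carbon-oxygen double bond becomes a single bond; the members of its class, steps that start from one molecule, drawn from a public data set and recomputed here, share this pattern. Of a structure only the changing bonds, and which of them have an atom in common, decide on membership; 9 non-hydrogen atoms is the largest member's size.

Two bonds have to be made, C6-C2 and C7-O8, and nothing is broken outright: C6-C7 drops to a single bond, and C2-O8 drops to a single bond. The reactant is an open-chain molecule. C7 bears two methyl groups and is double-bonded to C6. C6 bears an amino group and an unlabelled oxygen, and that oxygen links it to C2. C2 is the carbon of a formyl group: it bears a hydrogen and is double-bonded to O8. At the saddle point the reacting atoms form a ring of four atoms.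

The product is bicyclic. The new bond C6-C2 closes a three-membered ring with the unlabelled oxygen. The new bond C7-O8 closes a four-membered ring of C7, O8, C2 and C6, and the two rings share C6-C2. C6 now carries the amino group and three ring bonds, C2 carries its hydrogen and three ring bonds, C7 carries its two methyl groups and two ring bonds, and O8 is a ring oxygen between C2 and C7.

B3LYP-D3(BJ)/def2-SVP, gas phase, for energies, geometries and harmonic frequencies alike; in this class one molecule passes through the saddle point, and both barriers count from the minimum at the reactant end of the path. Vibrations keep half a quantum each even at absolute zero: the zero-point energy; its change on the way to the saddle point goes into the barrier. For this step the calculation gives 76.8 kcal/mol in electronic energy and 74.6 kcal/mol with zero-point energy: its correction is -2.2 kcal/mol. In the 107 steps counted for this class the median correction is -1.6 kcal/mol, four in five from -2.5 kcal/mol to -1.0 kcal/mol; this step's correction lies inside that range. On a further step of the class take 1.6 kcal/mol off the electronic barrier and keep a margin of 0.9 kcal/mol: that held in at least four of five counted steps. Tried on this step: 76.8 kcal/mol with 1.6 kcal/mol taken off comes to 75.2 kcal/mol; the calculation gives 74.6 kcal/mol: 0.6 kcal/mol off, inside the margin.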